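`C[C:7](C)=[C:5]=O.C[C:4]#[CH:1]>>C[C:7]1(C)[C:5](=O)[CH:1]=[C:4]1C`

`C[C:7](C)=[C:5]=O.C[Si](C)(C)[C:4]#[CH:1]>>C[Si](C)(C)[C:4]1=[CH:1][C:5](=O)[C:7]1(C)C`

Read from left to right, both reactions drawn here are of one class: each is a [2+2] cycloaddition of a ketene with an alkyne to a cyclobutenone.

The single change between the two structures is the group on C4 of the alkyne: a methyl group in the methyl member, a trimethylsilyl group in the trimethylsilyl member. C4 is an atom that gains a bond in both reactions, and the group sits directly on it. The alkyne is propyne in the methyl member and trimethylsilylacetylene in the trimethylsilyl member; its other carbon, C1, carries a hydrogen atom in each. The partner in both is dimethylketene: C7 carries two methyl groups and is double-bonded to C5, which is double-bonded to oxygen. In both reactions C7-C4 forms and C5-C1 forms. C7-C5 drops to a single bond. C1-C4, drawn triple in the alkyne, is drawn double in the product. No two atoms joined in the reactants come apart. Each product is a cyclobutenone, a four-membered ring that holds a ketone carbonyl and one carbon-carbon double bond. In the ring, C5 keeps its oxygen, C1 its hydrogen and C7 its two methyl groups, and C4 bears the methyl or trimethylsilyl group on the ring double bond.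

All barriers here come from one level, B3LYP-D3(BJ)/def2-SVP, in the gas phase; the geometries come from B3LYP-D3(BJ)/def2-SVP for both kinds of energy, the harmonic frequencies from the same level; no lower barrier is named where the two lie within 1.0 kcal/mol; either member's barrier starts from the separated molecules; the free energies are for 298.15 K, each molecule taken as an ideal gas at 1 atm; from two separated molecules a barrier in free energy also counts the free motion that is lost when the two move as one at the saddle point, which the electronic energy leaves out. The methyl member's barrier stands at 19.8 kcal/mol and the trimethylsilyl member's at 16.9 kcal/mol in electronic energy; the gap is 2.9 kcal/mol, and the lower barrier is the trimethylsilyl member's. The methyl member comes to a barrier of 30.8 kcal/mol in free energy, the trimethylsilyl member to one of 28.7 kcal/mol: the trimethylsilyl member has the lower barrier, by 2.1 kcal/mol. From electronic energy to free energy the methyl member's barrier moves by +11.0 kcal/mol and the trimethylsilyl member's by +11.8 kcal/mol; the gap between the two, counted as the trimethylsilyl member's barrier less the methyl member's, changes from -2.9 kcal/mol to -2.1 kcal/mol, by 0.8 kcal/mol. Over 66 counted pairs, made of 59 reactions of this class, the same change of the kind of energy moves a barrier by 11.6 kcal/mol in the median and a pair's gap by 1.0 kcal/mol, sizes without sign; eight of ten gaps move by 1.9 kcal/mol or less; counted over the 57 pairs whose gap is called in electronic energy: the same order in free energy in 51, the other order in none, too close to call in 6; the count takes in this pair too. Turning to a further pair of the class, what the gap is in electronic energy serves as the estimate in free energy, and eight of ten stay within 1.9 kcal/mol of that; a single barrier is another matter: its median move, 11.6 kcal/mol, is at least twice the gap's, 1.0 kcal/mol; none of these numbers says how accurate the harmonic treatment is. For this pair the gap's move is 0.8 kcal/mol: within the 1.9 kcal/mol that covers eight cases of ten; and the order stands: the lower barrier is the trimethylsilyl member's in electronic energy and in free energy.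

How often such an estimate holds was counted on some computed cases of the class; for further cases it may hold less often.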